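`N/[CH:2]=[N:7]\[CH:3](O)[OH:8]`

C2-O8 and C3-O8 are the bonds to make and break, and this is the drawing that holds them: `N/[CH:2]=[N:7]\[CH:3](O)[OH:8]>>N[CH:2](/[N:7]=[CH:3]/O)[OH:8]`. The class of this step gathers steps that start from one molecule, drawn from a public data set and recomputed at one level, in each of which, as here, a carbon-oxygen bond forms, a carbon-oxygen bond breaks, a carbon-nitrogen single bond becomes a double bond and a carbon-nitrogen double bond becomes a single bond. For the class it counts which bonds change and which of them share an atom, nothing else in the molecule; no member has more than 9 non-hydrogen atoms. What is the reactant? Read the drawing from the left. An amino group sits on C2, which also carries one hydrogen. C2 is double-bonded to N7, and N7 has a single bond to C3 and carries no hydrogen. What does C3 carry? One hydrogen and two hydroxyl groups, and the oxygen of one of them is O8; the other oxygen has no label. Which bonds change, and how? C3-O8 breaks and C2-O8 forms. C2-N7 drops to a single bond, and C3-N7 rises to a double bond. At the saddle point C2, N7, C3 and O8 form a ring of four atoms. What is new in the product? C2 now bears the hydroxyl group of O8 along with its amino group and its hydrogen, and C3 bears one hydroxyl group and its hydrogen. Both barriers count from the minimum at the reactant end of the path, at B3LYP-D3(BJ)/def2-SVP in the gas phase, with geometries and harmonic frequencies of that level; in this class one molecule passes through the saddle point. Vibrations keep half a quantum each even at absolute zero: the zero-point energy; its change on the way to the saddle point goes into the barrier. This step has an electronic barrier of 59.1 kcal/mol; with zero-point energy it stands at 57.0 kcal/mol: a correction of -2.1 kcal/mol. 66 steps counted for the class: a median correction of -2.2 kcal/mol, four in five between -2.8 kcal/mol and -1.3 kcal/mol; this step's correction lies inside that range. For a further step of the class: its electronic barrier less 2.2 kcal/mol, margin 0.9 kcal/mol: enough in at least four of five counted steps. The rule's answer for this step is 56.9 kcal/mol, the calculated barrier 57.0 kcal/mol; they part by 0.1 kcal/mol: inside the margin.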